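On seeing `C=[C:2]=[C:1](C)/[CH:3]=[N:6]\N>>C=[C:2]1[N:6](N)[CH:3]=[C:1]1C`, the forecaster thought of a four-membered ring closure, with N6 attacking the central allene carbon C2. The drawing supports a plain reading of the atoms. C2 is the central carbon of the allene, joined to the terminal methylene and to C1. C1 bears the methyl group and is joined to C3, and C3 is doubly bonded to N6, which bears the amino group. In the drawn product N6-C2 is a new bond, C1-C2 drops to a single bond, C1-C3 rises to a double bond and C3-N6 drops to a single bond. The ring holds C1, C2, N6 and C3, and the methylene stays on C2 as an exocyclic double bond.

The forecaster reasoned that bending the allene at C2 would cost energy. It reasoned that pushing the methylene out of the allene axis would cost energy as well. It also expected the conjugation of the hydrazone to be lost, and it concluded that the step should be clearly uphill. From this the forecaster inferred that the transition state should be late and should look like the product. The ring would be largely formed at that point, the allene would already be bent, and N6-C2 would already be close to its product length. On the barrier, the forecaster reasoned that four-membered closures of this type are demanding, since the cost would be paid before the bond is made. It expected some help from the nitrogen lone pair and no dramatic lowering.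

The calculation can speak to three of these matters: the barrier, one length and the position of the transition state. They are taken here in turn. Energies come next, and the level is ωB97M-V/def2-TZVP//B3LYP-D3(BJ)/def2-SVP in the gas phase and the energies are given in electronic energy, unless something else is named; a barrier is counted from the minimum at the reactant end of the path. For this ring closure the calculation gives a barrier in electronic energy above the minimum at the reactant end of the path at ωB97M-V/def2-TZVP//B3LYP-D3(BJ)/def2-SVP in the gas phase that comes to 62.1 kcal/mol. The blind forecast of 32.0 kcal/mol for the barrier in electronic energy above the minimum at the reactant end of the path at ωB97M-V/def2-TZVP//B3LYP-D3(BJ)/def2-SVP in the gas phase lies 30.1 kcal/mol under the calculated value. The step also carries an 8.1 kcal/mol reaction energy in electronic energy between the minima at the two ends of the path at ωB97M-V/def2-TZVP//B3LYP-D3(BJ)/def2-SVP in the gas phase. The path runs in one stage.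

For the distance across the closing ring, the optimised structures have N6-C2 measuring 1.47 Å at the product end of the path and N6-C2 measuring 2.15 Å at the transition state. The forecast of 1.90 Å for N6-C2 is 0.25 Å shorter than the calculated value.

The electronic description comes next, and by bond order is meant the Wiberg bond order in the IAO basis, by charge the IAO charge, at B3LYP-D3(BJ)/def2-SVP. For C2 the calculation has -0.01 e on C2 at the reactant end of the path and 0.02 e on C2 at the transition state. For N6 the corresponding pair is -0.15 e on N6 at the reactant end of the path and -0.18 e on N6 at the transition state. Across the ring the optimised structure has a bond order of 0.49 for N6-C2, and N6-C2 stands at 46% of its change in bond order. The other three ring bonds carry a bond order of 1.37 for C1-C2, a bond order of 1.47 for C1-C3 and a bond order of 1.28 for C3-N6. The blind forecast that the transition state would be late does not hold: this is a central transition state.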